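`C/[N:1]=[CH:5]/[C:9](Oc1ccccc1)=[C:8](/C)[CH3:2]`

I start with what sits around the atoms that react. N1 carries a methyl group and a double bond to C5. C5 carries one hydrogen and is joined to C9. C9 bears the phenoxy group and a double bond to C8. C8 carries two methyl groups, and one of them is C2, which holds H2.

I write the step out: `C/[N:1]=[CH:5]/[C:9](Oc1ccccc1)=[C:8](/C)[CH3:2]>>C[NH:1]/[CH:5]=[C:9](/Oc1ccccc1)[C:8](C)=[CH2:2]`.

H2-C2 breaks and H2-N1 forms. C5-N1 drops to a single bond, and so does C8-C9. C2-C8 rises to a double bond, and C9-C5 gains double-bond character.

As drawn, from left to right, this step is a [1,5] sigmatropic shift of hydrogen from a methyl group, cis to the imine carbon and facing the lone pair of nitrogen, to the nitrogen of a 1-azadiene, giving a dienamine.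

What should it cost? The forecaster reasoned that a hydrogen shift between two carbons would be hard. It reasoned that nitrogen at the receiving end would make the barrier somewhat smaller. It thought the hydrogen would travel partly as a proton. It expected the phenoxy group on C9 to help the nitrogen end turn basic, which is probably mistaken, as that group donates toward C8 rather than N1 and withdraws inductively. It guessed a barrier a little under the all-carbon case.

The forecaster reasoned that the product would give up the carbon-nitrogen double bond and a tetrasubstituted alkene. It expected a nitrogen-hydrogen bond and diene conjugation in return. It judged that the losses would outweigh the gains, and that the step should end uphill.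

Now I fix the convention. The setting, unless another is named: electronic energy, ωB97M-V/def2-TZVP//B3LYP-D3(BJ)/def2-SVP, the gas phase, with a barrier measured from the reactant at its lowest located minimum.

The calculation gives a 31.2 kcal/mol barrier above the reactant at its lowest located minimum, in electronic energy at ωB97M-V/def2-TZVP//B3LYP-D3(BJ)/def2-SVP in the gas phase. The blind forecast of 33.0 kcal/mol for the barrier in electronic energy above the reactant at its lowest located minimum at ωB97M-V/def2-TZVP//B3LYP-D3(BJ)/def2-SVP in the gas phase came out 1.8 kcal/mol too high, which counts as a hit.

That is only the bare electronic energy, so I go on to the next kind. With zero-point energy I arrive at a 28.3 kcal/mol barrier above the reactant at its lowest located minimum, in electronic energy with zero-point energy at ωB97M-V/def2-TZVP//B3LYP-D3(BJ)/def2-SVP in the gas phase.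

The enthalpy of activation is the enthalpy of the saddle point minus that of the reactant, with zero-point, thermal and pressure-volume terms counted in.

For this kind I get a 27.7 kcal/mol barrier above the reactant at its lowest located minimum, in enthalpy at ωB97M-V/def2-TZVP//B3LYP-D3(BJ)/def2-SVP in the gas phase. Free energy comes next, and there I find a 29.1 kcal/mol barrier above the reactant at its lowest located minimum, in free energy (harmonic, 1 atm) at ωB97M-V/def2-TZVP//B3LYP-D3(BJ)/def2-SVP in the gas phase. Treating the low modes separately leaves me with a 29.0 kcal/mol barrier above the reactant at its lowest located minimum, in free energy (low modes after Grimme, 1 atm) at ωB97M-V/def2-TZVP//B3LYP-D3(BJ)/def2-SVP in the gas phase. Changing the standard state gives a 29.1 kcal/mol barrier above the reactant at its lowest located minimum, in free energy (harmonic, 1 M) at ωB97M-V/def2-TZVP//B3LYP-D3(BJ)/def2-SVP in the gas phase. Keeping that standard state and the low-mode treatment, I settle on a 29.0 kcal/mol barrier above the reactant at its lowest located minimum, in free energy (low modes after Grimme, 1 M) at ωB97M-V/def2-TZVP//B3LYP-D3(BJ)/def2-SVP in the gas phase.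

Now I keep the geometries and change the level. One set of structures, the saddle point and the minima on both sides as optimised at B3LYP-D3(BJ)/def2-SVP, gives a barrier in electronic energy above the reactant at its lowest located minimum in the gas phase of 27.2 kcal/mol at B3LYP-D3(BJ)/def2-SVP, 31.5 kcal/mol at B3LYP/6-31G(d), 28.8 kcal/mol at B3LYP-D3(BJ)/def2-TZVP, 26.7 kcal/mol at PBE0-D3(BJ)/def2-TZVP and 31.2 kcal/mol at ωB97M-V/def2-TZVP.

I take each against the geometry's own level. First, going from B3LYP-D3(BJ)/def2-SVP to B3LYP/6-31G(d)//B3LYP-D3(BJ)/def2-SVP, in electronic energy in the gas phase, raises the barrier, counted from the reactant at its lowest located minimum, by 4.3 kcal/mol. Next, going from B3LYP-D3(BJ)/def2-SVP to B3LYP-D3(BJ)/def2-TZVP//B3LYP-D3(BJ)/def2-SVP, in electronic energy in the gas phase, raises the barrier, counted from the reactant at its lowest located minimum, by 1.6 kcal/mol. Then, going from B3LYP-D3(BJ)/def2-SVP to PBE0-D3(BJ)/def2-TZVP//B3LYP-D3(BJ)/def2-SVP, in electronic energy in the gas phase, moves the barrier, counted from the reactant at its lowest located minimum, by 0.5 kcal/mol: the two values count as about the same.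

Solvent comes last. At B3LYP-D3(BJ)/def2-SVP, in electronic energy, a conductor-like polarizable continuum model of acetonitrile in place of the gas phase moves the barrier, counted from the reactant at its lowest located minimum, by 0.2 kcal/mol: the two values count as about the same. At B3LYP-D3(BJ)/def2-SVP, in electronic energy, the SMD (solvation model based on density) continuum model of acetonitrile in place of the gas phase moves the barrier, counted from the reactant at its lowest located minimum, by 0.1 kcal/mol: the two values count as about the same. At B3LYP-D3(BJ)/def2-SVP, in electronic energy, a conductor-like polarizable continuum model of toluene in place of the gas phase moves the barrier, counted from the reactant at its lowest located minimum, by 0.1 kcal/mol: the two values count as about the same. At B3LYP-D3(BJ)/def2-SVP, in electronic energy, the SMD (solvation model based on density) continuum model of toluene in place of the gas phase moves the barrier, counted from the reactant at its lowest located minimum, by 0.1 kcal/mol: the two values count as about the same.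

Where does the step lead? The path carries a 4.9 kcal/mol reaction energy between the minima at the two ends of the path, in electronic energy at ωB97M-V/def2-TZVP//B3LYP-D3(BJ)/def2-SVP in the gas phase. The geometry's own level gives a 4.7 kcal/mol reaction energy between the minima at the two ends of the path, in electronic energy at B3LYP-D3(BJ)/def2-SVP in the gas phase. I also note a 4.9 kcal/mol reaction energy between the reactant and the product, each at its lowest located minimum, in electronic energy at ωB97M-V/def2-TZVP//B3LYP-D3(BJ)/def2-SVP in the gas phase. The blind forecast of 6.0 kcal/mol for the reaction energy in electronic energy between the reactant and the product, each at its lowest located minimum at ωB97M-V/def2-TZVP//B3LYP-D3(BJ)/def2-SVP in the gas phase came out 1.1 kcal/mol too high, which counts as a hit.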